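"What does swapping ethyl for allyl on the nitrone nitrogen do to the barrier of this cycloaddition?"

Let us begin with the drawings. The allyl member pairs `C=CC[N+:3](=[CH2:1])[O-:4]` with the lactone `O=C1[CH:5]=[CH:6]CO1`, and the ethyl member pairs `[CH2:1]=[N+:3]([O-:4])CC` with the same lactone. In the nitrone, C1 is a bare methylene end and O4 carries the formal negative charge, and both are bonded to N3, which carries the formal positive charge. In the lactone, C5 stands next to the carbonyl carbon and C6 next to the ring's methylene carbon. Two bonds form, C1-C5 and O4-C6, and a ring of five atoms closes. C1-N3 drops to a single bond, and C5-C6 drops to a single bond.

The one change sits on N3, an atom that forms no new bond but stands directly between C1 and O4. In the allyl group a double bond stands beyond the methylene carbon attached to N3, and the ethyl group has a methyl carbon in that place.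

The forecaster reasoned that the allyl double bond was not conjugated with the nitrone. The forecaster judged the two groups nearly equivalent at N3. The forecaster expected allyl to be a marginally weaker donor than ethyl. Ethyl should then have the slightly lower barrier. The forecaster concluded that the two barriers would be essentially the same.

The level is ωB97M-V/def2-TZVP//B3LYP-D3(BJ)/def2-SVP in the gas phase and the energies are given in electronic energy, unless something else is named; a barrier is counted from the separated molecules. On the barriers themselves, the blind forecast that the two barriers would come out about the same does not hold: the barrier in electronic energy above the separated molecules at ωB97M-V/def2-TZVP//B3LYP-D3(BJ)/def2-SVP in the gas phase for the allyl member, 6.4 kcal/mol, is lower than that for the ethyl member, 7.6 kcal/mol. The blind forecast of 0.3 kcal/mol for the gap between the two barriers in electronic energy above the separated molecules at ωB97M-V/def2-TZVP//B3LYP-D3(BJ)/def2-SVP in the gas phase came out 0.9 kcal/mol too small. In the calculation, the barrier in electronic energy above the separated molecules at ωB97M-V/def2-TZVP//B3LYP-D3(BJ)/def2-SVP in the gas phase of the allyl member lies 1.2 kcal/mol below that of the ethyl member.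

Now look at each transition state. Both are exo, and in both the reacting atoms form a ring of five atoms. To ask how far each bond has come, we need a yardstick: the bond orders are of Wiberg's kind, in the IAO basis, at B3LYP-D3(BJ)/def2-SVP. Take the two forming bonds across the pair: the two members are about the same in the C1-C5 distance, the O4-C6 distance, the mean share of their change in bond order that the two forming bonds have made and the synchronicity, all at the transition state. Each member can also be read on its own: at the transition state of the allyl member, O4-C6 and C1-C5 are about equally far along, and at the transition state of the ethyl member, O4-C6 and C1-C5 are about equally far along. As for the place along the path, the transition state is central in both members.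

The step ends at `C=CCN1C[C@H]2C(=O)OC[C@H]2O1` in the allyl member and at `CCN1C[C@@H]2C(=O)OC[C@@H]2O1` in the ethyl member. For the energy of that step, the reaction energy in electronic energy between the separate, relaxed molecules of the two sides at ωB97M-V/def2-TZVP//B3LYP-D3(BJ)/def2-SVP in the gas phase for the ethyl member, -34.7 kcal/mol, and that for the allyl member, -35.0 kcal/mol, are about the same.

Last comes the level used for the geometries, where the barrier in electronic energy above the separated molecules at B3LYP-D3(BJ)/def2-SVP in the gas phase for the allyl member, 1.8 kcal/mol, is lower than that for the ethyl member, 3.3 kcal/mol.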